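The forecaster could see the drawn structures and which bonds change, and it could see no computed number. The reaction as drawn is `c1nc2c(c(n1)N)ncn2[C@@H]1O[C@@H]([C@H]([C@H]1O)O)C[N:8]1[C@@H](CCC1)CCN.CNC(=O)[CH2:1][Cl:9]>>CNC(=O)[CH2:1][N@+:8]1(C[C@H]2O[C@@H](n3cnc4c(N)ncnc43)[C@H](O)[C@@H]2O)CCC[C@H]1CCN.[Cl-:9]`. The step is an SN2 attack on an alkyl halide by a tertiary amine. The substrate holds a five-membered nitrogen ring with an aminoethyl arm on one ring carbon, and a methylene group ties that ring to a sugar carrying two hydroxyl groups and a nitrogen base. In the chloroacetamide, C1 stands between Cl9 and the amide carbonyl carbon. N8-C1 forms and C1-Cl9 breaks, so the product has a positively charged nitrogen centre, and a chloride ion is the second product.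

The forecaster reasoned that two neutral molecules giving a separated pair of charges would have to pay for that separation. It expected the amide carbonyl to help by mixing its acceptor orbital with the breaking bond. It expected the branched groups on N8 to offset much of that help. The forecaster argued that the hydroxyl groups, the primary amine and the amide hydrogen could cradle the departing chloride. It reasoned that some of these contacts would also exist in the reactants, so only part of the benefit would reach the barrier. From this balance the forecaster inferred one figure for the barrier. The forecaster expected C1-Cl9 to be strongly stretched at the saddle point, because the charge would have only the molecule itself for support. It expected the groups on N8 to keep N8-C1 from becoming very short at the saddle point, and that bond should stay longer than in the product.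

Now the calculation. The source of energies and coordinates is the neural network potential OrbMol v2. Values are gas-phase electronic energy, measured from the two partners' complex, if nothing else is said. The calculation puts the step at a 29.3 kcal/mol barrier. The blind guess of 23.0 kcal/mol for the barrier proved 6.3 kcal/mol too low. The path was traced from a single starting conformer.

GFN2-xTB supplied charges and Wiberg bond orders. The saddle point carries an N8-C1 bond order of 0.36 at the transition state beside a C1-Cl9 bond order of 0.49.

Lengths come next. For the bond to chlorine, the reactant picture has C1-Cl9 at 1.78 Å in the path's first minimum and the saddle point has C1-Cl9 at 2.32 Å at the saddle point. On this bond, the guess of 2.32 Å for C1-Cl9 came out right to the printed digit. Turning to the new bond, the saddle point has an N8-C1 separation of 2.03 Å at the transition state and the product has N8-C1 at 1.51 Å in the path's last minimum. The blind guess of 2.00 Å for N8-C1 at the transition state turned out 0.03 Å too short. The potential stands in for ωB97M-V in def2-TZVPD.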